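`CC/[CH:7]=[CH:4]/C(=[OH+])[C:9](C)=[CH2:3]`

How far has the new C3-C7 bond come at the transition state of this step, and how high does that point lie?

The step as drawn is `CC/[CH:7]=[CH:4]/C(=[OH+])[C:9](C)=[CH2:3]>>CC[C@H:7]1[CH2:3][C+:9](C)C(O)=[CH:4]1`.

As drawn, from left to right, this step is a Nazarov cyclisation.

Begin with the left side, an open chain that carries a formal positive charge on its oxygen. The carbon bearing that oxygen is bonded to C4 and to C9. C4 is double-bonded to C7, and C7 carries an ethyl group and one hydrogen. C9 carries a methyl group and is double-bonded to C3, a methylene end with no other group on it.

On the right side, C3 and C7 are joined, so a ring closes. The product holds a five-membered ring. Several changes can be read off the drawing. C3-C7 forms. C3-C9 drops to a single bond. C4-C7 drops to a single bond. The carbon bearing the oxygen is now double-bonded to C4, the carbon-oxygen bond drops to a single bond, and the formal positive charge stands on C9, next to the methyl group.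

This leaves several open questions. How long is the new bond at the saddle point? How much double-bond character do the two old double bonds keep there? Does either end of the new bond give up electrons to the other? Where on the path does the saddle point lie, how high is it, and where does the step end?

The bond orders are of Wiberg's kind, in the IAO basis and the charges are IAO charges, at B3LYP-D3(BJ)/def2-SVP.

For the new bond, the optimised transition state has C3-C7 measuring 2.13 Å at the transition state. Beside that stands C3-C7 measuring 1.54 Å at the product end of the path. The saddle point shows a C3-C7 bond order of 0.42 at the transition state, and C3-C7 has made 40% of its change in bond order. The two old double bonds appear there with a C3-C9 bond order of 1.44 and a C4-C7 bond order of 1.34.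

Now the electrons, taken at the two ends of the new bond. The calculation starts with C3 with a charge of -0.19 e at the reactant end of the path and C7 with a charge of 0.03 e. The path then brings C3 with a charge of -0.22 e at the transition state and C7 with a charge of 0.00 e.

As for the place of this structure on the path, the saddle point is central, and the path runs in one stage.

Only the energies remain. What follows is electronic energy at ωB97M-V/def2-TZVP on geometries from B3LYP-D3(BJ)/def2-SVP in the gas phase wherever nothing else is named, with each barrier counted from the minimum at the reactant end of the path.

The climb from the open chain comes out as a barrier in electronic energy above the minimum at the reactant end of the path at ωB97M-V/def2-TZVP//B3LYP-D3(BJ)/def2-SVP in the gas phase that comes to 15.1 kcal/mol.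

For the end of the step, the calculation gives a reaction energy of -8.1 kcal/mol in electronic energy between the minima at the two ends of the path at ωB97M-V/def2-TZVP//B3LYP-D3(BJ)/def2-SVP in the gas phase.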